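`C[C:4]1=[CH:7][CH:5]=[C:3](F)[CH2:2][S:9](=O)(=O)[CH2:10]1`

Two bonds have to break and none has to form, C2-S9 and C10-S9, in the step we have on the board: `C[C:4]1=[CH:7][CH:5]=[C:3](F)[CH2:2][S:9](=O)(=O)[CH2:10]1>>C[C:4](/[CH:7]=[CH:5]\[C:3](F)=[CH2:2])=[CH2:10].O=[S:9]=O`. As drawn, from left to right, this step is a cheletropic loss of sulfur dioxide from a 2,7-dihydrothiepine 1,1-dioxide to a hexa-1,3,5-triene whose middle double bond is cis along the chain. Let us walk round the ring as drawn. It has seven members: S9, C2, C3, C5, C7, C4, C10, and back to S9. The sulfur carries its two oxygens, C3 carries the fluorine, C4 carries the methyl group, and C2 and C10 are the two methylene carbons tied to S9. With S9 gone, the open carbon chain has its double bonds in new places. C2-C3 rises to a double bond, C5-C7 rises to a double bond, and C4-C10 rises to a double bond, while C3-C5 drops to a single bond and C7-C4 drops to a single bond.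

We take the saddle point and the minima on both sides as optimised at B3LYP-D3(BJ)/def2-SVP, and every other level we look at is a single point on those geometries. Our questions are plain. How high is the barrier at the level of the geometry, and what do B3LYP-D3(BJ)/def2-TZVP and PBE0-D3(BJ)/def2-TZVP give for this same saddle point? Before we write any energy on the board, we fix the setting, unless another is named: electronic energy, B3LYP-D3(BJ)/def2-SVP, the gas phase, with a barrier measured from the reactant at its lowest located minimum.

We start where the geometries were found, and the calculation gives a barrier of 19.9 kcal/mol at B3LYP-D3(BJ)/def2-SVP in the gas phase, in electronic energy, above the reactant at its lowest located minimum. Keeping those geometries, we write beside it a barrier of 25.3 kcal/mol at B3LYP-D3(BJ)/def2-TZVP//B3LYP-D3(BJ)/def2-SVP in the gas phase, in electronic energy, above the reactant at its lowest located minimum. The third entry in our column, on those same geometries, is a barrier of 33.8 kcal/mol at PBE0-D3(BJ)/def2-TZVP//B3LYP-D3(BJ)/def2-SVP in the gas phase, in electronic energy, above the reactant at its lowest located minimum.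

What stands at the other end of the path, with `C=C(C)/C=C\C(=C)F` and `O=S=O` apart from each other? We begin again with the level of the geometry and write down a reaction energy of 16.0 kcal/mol at B3LYP-D3(BJ)/def2-SVP in the gas phase, in electronic energy, between the separate, relaxed molecules of the two sides. Next comes a reaction energy of 20.4 kcal/mol at B3LYP-D3(BJ)/def2-TZVP//B3LYP-D3(BJ)/def2-SVP in the gas phase, in electronic energy, between the separate, relaxed molecules of the two sides. The third entry here is a reaction energy of 32.5 kcal/mol at PBE0-D3(BJ)/def2-TZVP//B3LYP-D3(BJ)/def2-SVP in the gas phase, in electronic energy, between the separate, relaxed molecules of the two sides.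

Now we return to the saddle point and set each single point against the level of the geometry. Taking the first of the two, in electronic energy in the gas phase, the change from B3LYP-D3(BJ)/def2-SVP to B3LYP-D3(BJ)/def2-TZVP//B3LYP-D3(BJ)/def2-SVP raises the barrier, counted from the reactant at its lowest located minimum, by 5.4 kcal/mol. And for the second, in electronic energy in the gas phase, the change from B3LYP-D3(BJ)/def2-SVP to PBE0-D3(BJ)/def2-TZVP//B3LYP-D3(BJ)/def2-SVP raises the barrier, counted from the reactant at its lowest located minimum, by 13.9 kcal/mol.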